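Notes to self on the hydrogen shift in the acetyl aziridine `CC(=O)N1CC1`. The forecaster could see the two drawn structures, the list of bonds that change, and which method and medium would be used. It could see no energy, no distance and no geometry from the calculation.

What the drawing says, labelled: `CC(=O)[N:9]1C[CH2:3]1>>CC(=O)[NH+:9]1C[CH-:3]1`. H3 sits on the ring carbon C3, and N9 is the ring nitrogen next to it, which also carries the acetyl group. C3-H3 breaks. N9-H3 forms. In the product `CC(=O)[NH+:9]1[CH-:3]C1` the nitrogen has a formal positive charge and C3 a formal negative charge. The three reacting atoms C3, H3 and N9 make a ring of three atoms at the transition state.

Now the forecast. The forecaster pictured H3 sitting over the bond between C3 and N9 while it migrates. It reasoned that a shift between neighbouring atoms should be costly, because the hydrogen could find no good line of approach to the nitrogen. The forecaster argued that the acetyl group would tie up the lone pair on nitrogen, so that the nitrogen should be a poor place for a proton. The forecaster thought that the negative carbon would have no conjugating neighbour to help it, and it reasoned that separated charges in a small molecule without a surrounding medium should cost a great deal. The product was therefore expected to lie high above the reactant. From that the forecaster inferred that the transition state should look like the product. It expected the bond from carbon to hydrogen to be much stretched there, and it expected the new bond to nitrogen to be somewhat longer than a normal one.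

Then the calculation, geometry before energy. It starts from C3-H3 measuring 1.10 Å at the reactant end of the path and finishes with N9-H3 measuring 1.02 Å at the product end of the path. At the saddle point the calculation gives N9-H3 at 1.18 Å and C3-H3 at 1.40 Å at the transition state. For what comes next, by bond order is meant the Wiberg bond order in the IAO basis, by charge the IAO charge, at B3LYP-D3(BJ)/def2-SVP. The calculation gives N9-H3 with a bond order of 0.52 at the transition state and C3-H3 with a bond order of 0.38. As a single figure for the position, the two forming and breaking bonds have made 59% of their change in bond order on average. On charge build-up, the calculation puts a charge of -0.16 e on C3 at the reactant end of the path and then a charge of -0.32 e on C3 at the transition state. Also, the path runs in one stage.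

For the energies, the level is ωB97M-V/def2-TZVP//B3LYP-D3(BJ)/def2-SVP in the gas phase and the energies are given in electronic energy, unless something else is named; a barrier is counted from the minimum at the reactant end of the path. The climb comes out in the calculation as a barrier of 69.4 kcal/mol in electronic energy above the minimum at the reactant end of the path at ωB97M-V/def2-TZVP//B3LYP-D3(BJ)/def2-SVP in the gas phase. The calculation also gives a reaction energy of 55.9 kcal/mol in electronic energy between the minima at the two ends of the path at ωB97M-V/def2-TZVP//B3LYP-D3(BJ)/def2-SVP in the gas phase.

Verdicts, item by item. On the energy: the blind forecast of 75.0 kcal/mol for the barrier in electronic energy above the minimum at the reactant end of the path at ωB97M-V/def2-TZVP//B3LYP-D3(BJ)/def2-SVP in the gas phase came out 5.6 kcal/mol too high. On the bond to carbon: the blind forecast of 1.40 Å for C3-H3 at the transition state came out exactly right, which counts as a hit. On the bond to nitrogen: the forecast of 1.30 Å for N9-H3 came out 0.12 Å too long, which counts as a hit. On where the saddle point lies: the blind forecast that the transition state would be late does not hold: the transition state is central.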